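A: Three bonds are at stake in `CC(C)C[CH2:1][C:8](=O)[N-:2][Cl:6]>>CC(C)C[CH2:1][N:2]=[C:8]=O.[Cl-:6]`: C1-N2 forms, C1-C8 breaks, N2-Cl6 breaks.

B: Does anything else change on the way across?

A: C8-N2 rises to a double bond. As drawn, the reactant holds its negative charge on N2, and N2 also carries Cl6. C8 is the carbonyl carbon, and C1 is the methylene end of the branched chain. In the product C1 is bonded to N2, C8 is bonded to N2 and doubly to the oxygen, and Cl6 is a free anion.

B: So the chain changes its partner from C8 to N2, and the charge ends on Cl6. What do we call this?

A: As drawn, from left to right, this step is a Hofmann rearrangement of an N-haloamide anion to an isocyanate and a halide ion.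

B: Then the open questions concern its barrier. How high is the saddle point above the reactant? From which starting point is that height counted? And how far does the figure move when the level changes on the same geometries?

A: Take them in turn. What follows is electronic energy at ωB97M-V/def2-TZVP on geometries from B3LYP-D3(BJ)/ma-def2-SVP (with p functions on hydrogen) in a conductor-like polarizable continuum model of water wherever nothing else is named, with each barrier counted from the reactant at its lowest located minimum; the geometries were optimised in that medium too. In the calculation, the saddle point stands at a 21.5 kcal/mol barrier at ωB97M-V/def2-TZVP//B3LYP-D3(BJ)/ma-def2-SVP (with p functions on hydrogen) in a conductor-like polarizable continuum model of water, in electronic energy, above the reactant at its lowest located minimum.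

B: The reactant end of the path is a minimum too. What does the count give from there?

A: The calculation has the saddle point at a 20.8 kcal/mol barrier at ωB97M-V/def2-TZVP//B3LYP-D3(BJ)/ma-def2-SVP (with p functions on hydrogen) in a conductor-like polarizable continuum model of water, in electronic energy, above the minimum at the reactant end of the path.

B: Now the levels, with the geometries held as they are. What does each give?

A: On the geometries optimised at B3LYP-D3(BJ)/ma-def2-SVP (with p functions on hydrogen), the saddle point's and those of the minima on both sides, the barrier in electronic energy above the reactant at its lowest located minimum in a conductor-like polarizable continuum model of water comes to 14.9 kcal/mol at B3LYP-D3(BJ)/ma-def2-SVP (with p functions on hydrogen), 16.3 kcal/mol at B3LYP-D3(BJ)/def2-TZVP, 19.8 kcal/mol at PBE0-D3(BJ)/def2-TZVP and 21.5 kcal/mol at ωB97M-V/def2-TZVP.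

B: Last question: where does the step lead once the saddle point is passed?

A: The step shows a -38.7 kcal/mol reaction energy at ωB97M-V/def2-TZVP//B3LYP-D3(BJ)/ma-def2-SVP (with p functions on hydrogen) in a conductor-like polarizable continuum model of water, in electronic energy, between the minima at the two ends of the path. The path shows a -45.8 kcal/mol reaction energy at B3LYP-D3(BJ)/ma-def2-SVP (with p functions on hydrogen) in a conductor-like polarizable continuum model of water, in electronic energy, between the minima at the two ends of the path.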